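`CCC[C:7](=[CH2:2])[C:5](C(=O)OC)=[N+:1]=[N-:9]`

Two groups sit on C5 of the reactant: the ester group and the diazo group, whose nitrogens are N1, bound to C5, and N9 at the outer end. Next to C5 stands C7, which bears the propyl group and carries a double bond to C2, a methylene end with two hydrogens. The reaction as drawn is `CCC[C:7](=[CH2:2])[C:5](C(=O)OC)=[N+:1]=[N-:9]>>CCC[C:7]1=[C:5](C(=O)OC)[N:1]=[N:9][CH2:2]1`.

On the left, N1 bears a formal positive charge and N9 a formal negative one. Counting along the skeleton from N9 through N1, C5 and C7 to C2 gives a chain of five atoms, with a nitrogen at one end and the methylene carbon at the other. Joining those two ends gives a ring of five atoms, so the product is a cyclic isomer of the reactant: both nitrogens stay in the molecule and no atom leaves. One bond forms and none breaks. The drawn product has no formal charges. Around its ring, N1 and N9 share a double bond, C5 and C7 share a double bond, and C2 stands as a methylene link between C7 and N9. The ester group remains on C5 and the propyl group on C7, now as ring substituents on neighbouring atoms. C5 is also the ring atom bound to N1. How high is the barrier to this closure?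

No structure was relaxed in a solvent: each number there rests on single points at the gas-phase geometries and is set against the gas phase; energies are electronic, at B3LYP-D3(BJ)/def2-SVP, the barrier counted from the minimum at the reactant end of the path; 0.5 kcal/mol or less counts as about the same. For this ring closure the calculation finds a barrier of 25.1 kcal/mol in the gas phase. With the conductor-like model, acetonitrile lowers the barrier by 0.9 kcal/mol; toluene lowers it by 0.5 kcal/mol: the second counts as about the same as in the gas phase. With SMD, acetonitrile lowers the barrier by 1.5 kcal/mol; toluene lowers it by 0.8 kcal/mol. Between the conductor-like model and SMD the barrier differs most for acetonitrile: by 0.6 kcal/mol, SMD's being the lower. By charge is meant the IAO charge. The labelled atoms are the methylene carbon C2, C7 with the propyl group, C5 with the ester group, and the two diazo nitrogens N1 and N9: C2-N9 forms, C7-C5 rises to a double bond, C2-C7 and C5-N1 each drop to a single bond, and N1-N9 is drawn double on both sides. The labelled atoms bear 0.21 e less charge, whatever its sign, at the transition state than at the reactant end of the path. In every 100 steps computed alike whose labelled atoms bear over 0.10 e less charge, signs aside, at the transition state, acetonitrile in the conductor-like model lowers the barrier in 31, raises it in 34 and leaves it about the same in 35: this step belongs to the 31 with the lower barrier; in SMD acetonitrile lowers this step's barrier.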